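For the step `[CH2:7]=[O+:2][O-:1].CS[C:4](C)=[CH2:9]>>CS[C@@:4]1(C)[CH2:7][O:2][O:1][CH2:9]1`, which bonds are new on the product side, and where does this step stand in its class? C4 of the alkene `[CH2:9]=[C:4](C)SC` carries a methyl group and a methylthio group, and its doubly bonded partner C9 is a methylene end. As drawn, from left to right, this step is a 1,3-dipolar cycloaddition of a carbonyl oxide to an alkene. The carbonyl oxide `[CH2:7]=[O+:2][O-:1]` is drawn with a methylene carbon, C7, double-bonded to the positively charged central oxygen O2, which is singly bonded to the negatively charged end oxygen O1. The product `CS[C:4]1(C)[CH2:7][O:2][O:1][CH2:9]1` is one neutral molecule, with a five-membered ring of two oxygens and three carbons. Two bonds form: C7-C4 joins the methylene carbon of the carbonyl oxide to the substituted alkene carbon, and O1-C9 joins the end oxygen to the methylene end of the alkene. C7-O2 drops to a single bond, and C4-C9 drops to a single bond. C4 is drawn with a stereo mark, but it is not a stereocentre, as only the atom labels tell its two ring arms apart. Both levels are run on one set of geometries, from B3LYP-D3(BJ)/def2-SVP; reaction energies are differences between the separate, relaxed molecules of the two sides; all energies are electronic energies in the gas phase. The reaction energy of this step is -57.1 kcal/mol at B3LYP/def2-SVP, -63.0 kcal/mol at B3LYP-D3(BJ)/def2-SVP; the shift is -5.9 kcal/mol. Over 241 counted steps of this class, the shift has its median at -5.2 kcal/mol; -6.5 kcal/mol to -4.5 kcal/mol holds eight of ten; among those counted, this step lies inside that span. For a further step of this class, the reaction energy at B3LYP-D3(BJ)/def2-SVP is estimated as the one at B3LYP/def2-SVP less 5.2 kcal/mol, usually to within 1.3 kcal/mol, as far as that span reaches from the median; the margin is on the shift between the two levels alone, not on how accurate either level is. Worked on this step, -57.1 kcal/mol less 5.2 kcal/mol makes -62.3 kcal/mol; the calculation at B3LYP-D3(BJ)/def2-SVP has -63.0 kcal/mol; the difference, 0.7 kcal/mol, is inside the margin.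

How often such an estimate holds was counted on some computed cases of the class; for further cases it may hold less often.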